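A: How high is the barrier to turning this ring about its bond to the pyrrole?

B: Take the drawing first. `O=C1N(C[C@@H](O1)CNC(C)=O)c1cc(F)c(N2CCN(CC2)Cc2c[c:7]([n:10](-[c:4]3[cH:9]c(cc[c:3]3[Br:8])F)[c:5]2[CH3:1])-[c:6]2ccc(cc2F)F)cc1` The moving part is N10-C4, which joins the pyrrole nitrogen to a benzene carbon. No bond forms or breaks along the way, and start and end are drawn alike. The motion is a turn about the bond that joins two aromatic rings, by way of the flat form.

A: What supplied the numbers for this path?

B: The neural network potential OrbMol v2 yielded both geometries and energies.

A: And what sits around N10-C4?

B: Of the four atoms beside the axis, C3 bears a bromine, C9 bears a hydrogen, C7 bears an aryl ring and C5 bears a methyl group. The benzene ring on N10 also holds a fluorine, and the aryl ring on the pyrrole holds two. From the pyrrole, a methylene group leads to a piperazine ring, then to a fluorobenzene ring and an oxazolidinone with an acetamide side chain.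

A: Which way round does the turn go?

B: At the transition state C7 faces C9 and C5 faces C3. A second flat form, C7 beside C3, was left out.

A: What did the forecaster make of this?

B: The forecaster pictured the rings nearly perpendicular at the start, since the nitrogen's lone pair already belonged to the pyrrole and flattening gained nothing. The mismatch between bromine and hydrogen seemed likely to tilt them a little off square. In the crossing, the forecaster took the methyl on C5 against the bromine on C3 as the severe contact, and noted that the aminomethyl group beside that methyl buttressed it against retreat. The outward splay of the pyrrole's substituents promised some relief. Further relief could come from bending at N10, opening angles, pushing the bromine out of plane and rotating the methyl to keep H1 away. The difluorophenyl ring was judged able to twist past H9 at limited cost. Overall, the forecaster settled on a substantial barrier, typical of a slowly rotating hindered axis and dominated by the methyl and bromine contact.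

A: And how high did the calculation go?

B: Barriers count from the first minimum, in gas-phase electronic energy, unless said otherwise. The computation shows a saddle point 35.5 kcal/mol above the start in electronic energy and a barrier of 36.5 kcal/mol in free energy at 298 K, Grimme's treatment of low modes. A single initial conformer lies behind the barrier. For the barrier in electronic energy the guess stood at 25.0 kcal/mol, 10.5 kcal/mol too low.

A: What do the rings do on the way?

B: The twist of one ring against the other reads 13° at the saddle, against about 80° before the turn and about 75° after the turn. On the twist at the start the forecaster gave 83°, which is about 3° too wide.

A: Which contacts stand out at the top?

B: Where C7 passes C9, C6···H9 closes to 2.13 Å at the saddle. On the edge where C5 faces C3, the closest contact at the transition state is H1···Br8 at 2.69 Å.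

A: What happens around the bond itself?

B: N10-C4 runs from 1.42 Å before the turn to 1.44 Å in the transition structure and to 1.42 Å after the turn. The angle C5-N10-C4 moves from 121° through 129° at the saddle point to 122°.

A: Do the two ends sit level?

B: The end lies at 0.3 kcal/mol in electronic energy against the start, which counts as level. In free energy at 298 K, end minus start is 1.1 kcal/mol.

A: What stands behind those energies?

B: The potential was built to copy ωB97M-V with def2-TZVPD.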